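Put yourself in the seat of somebody who has only the drawing `N[NH:8][C:1](=O)[CH:2](N)O>>N[CH2:2]O.N[N:8]=[C:1]=O` to go on. The forecaster thought at once of a fragmentation in which everything happens around one small ring of reacting atoms. What can anyone read off the structures? The reactant `N[NH:8][C:1](=O)[CH:2](N)O` falls apart into `N[CH2:2]O` and `N[N:8]=[C:1]=O`. C2-C1 breaks. N8-H8 breaks. C2-H8 forms. The atoms C1, C2, H8 and N8 are the ones that take part.

How did the reasoning go from there? The forecaster argued that a hydrogen crossing such a tight ring should cost a great deal of energy. It reasoned that the hydrogen on N8 should be moderately acidic, and that this should take something off the barrier. The forecaster assumed that N8 would readily build up its double bond to C1. It thought that the amino and hydroxyl groups on C2 would give the departing carbon only weak support. The forecaster judged that a well stabilised cumulated product would keep the transition state from sliding toward the product side, so it expected a saddle point midway along the path. There C2-C1 should be stretched but still partly intact, and N8-H8 should be lengthened while H8 is in flight.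

Now to the calculation, and you start with geometry. Look at the bond from nitrogen to hydrogen. The optimised structures show N8-H8 measuring 1.01 Å at the reactant end of the path and then N8-H8 measuring 1.30 Å at the transition state. The forecast of 1.32 Å for N8-H8 came out 0.02 Å too long, which counts as a hit. What about the carbon-carbon bond? Here the structures have C2-C1 measuring 1.55 Å at the reactant end of the path and C2-C1 measuring 2.07 Å at the transition state. On this distance, the forecast of 2.05 Å for C2-C1 came out 0.02 Å too short, which counts as a hit. The third bond of the ring appears with C2-H8 measuring 1.41 Å, against C2-H8 measuring 1.10 Å at the product end of the path.

How far has each bond come in electronic terms? A word on the bookkeeping before you look: charges are IAO charges and bond orders are Wiberg bond orders in the IAO basis. For the new bond to carbon, C2-H8 has made 36% of its change in bond order at the transition state. For the other two, N8-H8 has made 54% of its change in bond order, and C2-C1 has made 63% of its change in bond order. The bond that turns into the double bond of `N[N:8]=[C:1]=O` shows an N8-C1 bond order of 1.48. You can also note that the path has a single stage, with a synchronicity of 0.85 at the transition state. Averaging is done for you: on average the three forming and breaking bonds stand at 51% of their change in bond order at the transition state. As for where the saddle point lies, the blind forecast that the transition state would be central holds: the transition state is central.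

That leaves the energy. You need the convention: the level is B3LYP-D3(BJ)/def2-SVP in the gas phase and the energies are given in electronic energy, unless something else is named; a barrier is counted from the minimum at the reactant end of the path. Between the ends of the path the calculation finds a reaction energy in electronic energy between the minima at the two ends of the path at B3LYP-D3(BJ)/def2-SVP in the gas phase that comes to 17.5 kcal/mol. How high is the climb? Two further functionals give a barrier of 93.9 kcal/mol in electronic energy above the minimum at the reactant end of the path at M06-2X/def2-TZVP//B3LYP-D3(BJ)/def2-SVP in the gas phase and a barrier of 93.8 kcal/mol in electronic energy above the minimum at the reactant end of the path at ωB97M-V/def2-TZVP//B3LYP-D3(BJ)/def2-SVP in the gas phase. The geometry's own functional yields a barrier of 92.0 kcal/mol in electronic energy above the minimum at the reactant end of the path at B3LYP-D3(BJ)/def2-SVP in the gas phase. The blind forecast of 58.0 kcal/mol for the barrier in electronic energy above the minimum at the reactant end of the path at B3LYP-D3(BJ)/def2-SVP in the gas phase came out 34.0 kcal/mol too low.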